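A: Here is the structure: `Oc1cc(Cc2ccccc2)c[c:4]([NH:2][C:8]([CH:5]2CCC[CH2:7]2)=[O:6])[cH:1]1` Start at the far end, at the phenyl ring of the benzyl group. Its methylene carbon leads to the central benzene ring, which also carries a hydroxyl group. Going round that ring from the hydroxyl carbon, the walk reaches C1, which bears a hydrogen, and then C4, which bears N2.

B: N2 holds H2 and C8. C8 holds O6 by a double bond and also C5 of the cyclopentyl ring, with C7 a ring neighbour of C5. That puts the moving part at C8-N2. What happens here is a rotation about the carbon-nitrogen bond in an N-aryl amide.

A: Where do the numbers come from?

B: A neural network potential named OrbMol v2 provided both energies and geometries. A forecaster went first, with a note on the starting form, the drawing and the kind of step, and no number.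

A: The forecaster judged the start the less favoured amide geometry, with the aryl ring on N2 on the same side as the cyclopentyl group, both bulky groups crowding each other and the ring probably twisted out of the amide plane. It pictured the end as the usual anilide arrangement, where the ring could lie nearly flat, an ortho hydrogen such as that on C1 made a weak contact with O6, and H2 pointed away from the carbonyl. It therefore reckoned that the step ran downhill, somewhat more steeply than for a small acyl group, as the cyclopentyl group branches at C5. For the barrier it looked to the broken overlap between the lone pair on N2 and the carbonyl, and it judged that the aryl ring, already competing for that lone pair, weakened the partial double bond, while the meta hydroxyl and benzyl groups changed little. It took the climb from the start as shorter than the climb from the stable form, helped by strain released on leaving. At the saddle point it saw N2 pyramidalizing and the amide resonance lost, with C8-N2 stretching almost to a single bond.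

B: Now the calculation. Gas-phase electronic energy is meant, counted from the starting form. It finds a 13.6 kcal/mol barrier. The path started from one starting conformer. For the barrier the guess was 13.5 kcal/mol, 0.1 kcal/mol too low.

A: Counted from the start, the final form is 3.3 kcal/mol lower. On end minus start the forecaster gave -3.5 kcal/mol, which is 0.2 kcal/mol too low. The same profile gives 16.9 kcal/mol for the reverse step.

B: Turn to the geometry. H2 and C4 trade places: H2 is on the side of O6 at the start, C4 at the end. The dihedral angle O6-C8-N2-H2 passes from about 10° at the start to 70° in the transition state and to about 180° at the end. The dihedral angle O6-C8-N2-C4 runs from about 180° at the start to -61° in the transition structure and to about 5° at the end. At the saddle point both groups on N2 lean toward O6, one on each face of the carbonyl plane.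

A: C8-N2 reads 1.45 Å at the saddle, against 1.38 Å at the start and 1.37 Å at the end. On the axis at the saddle point the forecaster gave 1.44 Å, which is 0.01 Å too short. The angle sum at N2 reads about 340° in the transition state, against 359° at the start and 360° at the end. C8-C5 moves from 1.51 Å at the start to 1.50 Å at the transition state and to 1.52 Å at the end.

B: A turn about N2-C4 comes with the motion. At the saddle point the twist about N2-C4 (zero when flat) comes to about 30°; it is about 50° at the start and about 5° at the end. C8-C5 turns as well on the way. At the start the torsion O6-C8-C5-C7 is about -35°, at the transition state -115°, at the end about -90°.

A: Just one of the two paths over the top was computed.

B: What was the model trained on?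

A: OrbMol v2 imitates ωB97M-V in def2-TZVPD.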